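The question is what the step `C[CH:4]([O:2]N)[CH2:5][NH2:7]>>C[CH:4]([NH2:7])[CH2:5][O:2]N` does to its bonds, and how far its barrier depends on the kind of calculation, for this step and for a next step of its class. C4 bears a methyl group, one hydrogen and an aminooxy group bonded through O2. Its neighbour C5 is a methylene carbon bearing an amino group through N7. The class of this step gathers steps that start from one molecule, drawn from two public data sets and recomputed alike, in each of which, as here, a carbon-nitrogen bond forms, a carbon-oxygen bond forms, a carbon-nitrogen bond breaks and a carbon-oxygen bond breaks. Membership goes by the changing bonds and by which of them share an atom, not by what else the molecule bears; the largest member has 10 non-hydrogen atoms. Both molecules are neutral and open-chain, with no formal charge on any atom. Each of the two carbons trades its heteroatom for the one on the other carbon. At C4, the bond C4-O2 breaks and the new bond C4-N7 forms. At C5, the bond C5-N7 breaks and the new bond C5-O2 forms. The product `C[CH:4]([NH2:7])[CH2:5][O:2]N` has C4 bearing N7 as an amino group beside the methyl group, and C5 bearing O2 with its terminal amino group. At the saddle point C4, O2, C5 and N7 form a ring of four atoms, with the four changing bonds as its sides. On geometries from B3LYP-D3(BJ)/def2-SVP throughout: electronic energies in the gas phase, with barriers from the minimum at the reactant end of the path. -0.3 kcal/mol: by so much this step's barrier moves from B3LYP/def2-SVP, 85.8 kcal/mol, to B3LYP-D3(BJ)/def2-SVP, 85.5 kcal/mol. Its class, 107 steps computed alike, has a median of -0.2 kcal/mol for that change, with eight of ten from -0.8 kcal/mol to +0.3 kcal/mol: this step lies inside that span. The class's median move is small, -0.2 kcal/mol, so it is the allowance that counts; take the barrier at B3LYP/def2-SVP of a next step computed alike and add the median of its class; the barrier at B3LYP-D3(BJ)/def2-SVP should lie within 0.6 kcal/mol of that: of the steps counted, eight of ten or more bear that out. This step's own barriers, 85.8 kcal/mol at B3LYP/def2-SVP and 85.5 kcal/mol at B3LYP-D3(BJ)/def2-SVP, differ by 0.3 kcal/mol; with the median added the sum reads 85.6 kcal/mol and misses by 0.1 kcal/mol: within the allowance. The 107 steps counted include this step.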